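Question: how high is the barrier of the step `c12CC[N:3](Cc2cc(OC)c(OC)c1)Cc1csc(n1)-c1cc2ccccc2cc1.C[CH2:8][Br:9]>>COc1cc2c(cc1OC)C[N@@+:3](Cc1csc(-c3ccc4ccccc4c3)n1)([CH2:8]C)CC2.[Br-:9]`, and which numbers can stand for that one saddle point?

In the substrate, N3 carries three carbon groups: two methylene groups of its ring and a third methylene group that joins it to a thiazole ring bearing a naphthyl group. The ring that holds N3 is fused to a benzene ring with two methoxy groups. In the bromoethane, C8 carries a methyl group and Br9. In the products, N3 carries four carbon groups and a formal positive charge, and bromide stands apart as an anion. N3-C8 forms and C8-Br9 breaks. The change drawn is a displacement of halide from an alkyl halide by a tertiary amine.

How high does the saddle point stand? Does its height depend on the kind of energy? Does it depend on the zero of the count?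

Both geometries and energies were produced by a neural network potential, OrbMol v2. For all that comes next, energies are gas-phase electronic energy, counted from the isolated molecules, where nothing else is named. The calculation finds a barrier of 17.2 kcal/mol in electronic energy above the separate molecules. The path was traced from a single initial conformer.

Now the kind of energy. The treatment of low modes after Grimme gives each vibration an entropy between that of a harmonic oscillator and that of a free rotor, the softer the vibration the closer to the rotor, while zero-point energy and enthalpy stay harmonic. On this footing this step shows a barrier of 31.7 kcal/mol in free energy (298 K and 1 atm, low modes treated after Grimme) above the separate molecules. Free energy instead of electronic energy raises the barrier measured from the isolated molecules by 14.5 kcal/mol.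

Two partners allow a second zero: what happens to the number when they sit together in one minimum? The saddle point then stands at a barrier of 25.2 kcal/mol in electronic energy above the two partners' complex. From the complex of the two partners the electronic barrier is 8.0 kcal/mol higher than from the separated molecules. The free-energy counterpart is a barrier of 26.6 kcal/mol in free energy above the complex of both partners. The potential approximates ωB97M-V in def2-TZVPD.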